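The bonds to change in `C1CCC([C:2](/[CH:3]=[CH:9]\[CH:4]=[CH2:8])=[O:6])C1>>C1CCC([C:2]2=[CH:3][CH:9]=[CH:4][CH2:8][O:6]2)C1` are these: C8-O6 forms, and C2-O6, C9-C3 and C8-C4 each drops to a single bond. As drawn, from left to right, this step is a 6 pi electrocyclic ring closure. The starting material is an open-chain ketone with C2 as its carbonyl carbon. C2 carries a cyclopentyl group and a four-carbon chain running C3, C9, C4, C8, which holds two carbon-carbon double bonds and ends in the methylene carbon C8. The double bond between C3 and C9 is drawn cis, with C2 and C4 on the same side of it. C3, C9 and C4 bear one hydrogen each, and C8 bears two. On the product side, C4-C9 rises to a double bond and C3-C2 rises to a double bond. The product is a six-membered ring of O6, C2, C3, C9, C4 and C8, with oxygen as its one heteroatom. O6 is an ether oxygen joined to C2 and C8, and C8 is the one saturated carbon of that ring. All barriers rest on electronic energies from B3LYP-D3(BJ)/def2-SVP; every structure stays as optimised in the gas phase; a solvent model changes the energy alone; the zero of every barrier is the reactant at its lowest located minimum. For this step the calculation gives a barrier of 22.3 kcal/mol in a conductor-like polarizable continuum model of acetonitrile and of 21.6 kcal/mol in the SMD (solvation model based on density) continuum model of acetonitrile; that makes a shift of -0.7 kcal/mol. Among the steps counted for the class, 134 in all, the shift of the barrier has -0.7 kcal/mol as its median and -0.9 kcal/mol to -0.5 kcal/mol as the span of eight in ten; this step, itself counted, lies within that span. When a further step of the class is taken up, the class's rule gives that step's barrier in the SMD model of acetonitrile as the one in the conductor-like model of acetonitrile less 0.7 kcal/mol, plus or minus 0.2 kcal/mol, the farthest that the span runs from its median; the margin takes up the spread of the shift: how near a continuum model comes to a real solvent is another matter. For the step at hand, 22.3 kcal/mol less 0.7 kcal/mol gives 21.6 kcal/mol, the very value computed in the SMD model of acetonitrile, to the tenth; with nothing taken off the gap would be 0.7 kcal/mol.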